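What can be read off the drawings before any energy is known? In `C=C/[CH:9]=[N+:4](/C)[CH2-:8]` a vinyl group sits on C9, one end of the dipole; the other end, C8, carries hydrogens, and the middle atom N4 carries a methyl group. In `C[N+:4](=[CH2:9])[CH2-:8]` a hydrogen stands on C9 in place of the vinyl group. The partner in both is `C/[CH:6]=[CH:7]/CO`, with a methyl group on C6 and a hydroxymethyl group on C7. The whole change for the vinyl member is drawn in `C=C/[CH:9]=[N+:4](/C)[CH2-:8].C/[CH:6]=[CH:7]/CO>>C=C[C@@H:9]1[N:4](C)[CH2:8][C@@H:7](CO)[C@@H:6]1C`. Two bonds form, C9-C6 and C8-C7, and a ring of five atoms closes. C6-C7 drops to a single bond, and C9-N4 drops to a single bond as well. The varied group therefore stands directly on an atom that forms a new bond.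

What should such a group do to the barrier? The forecaster reasoned that the vinyl group would extend the conjugated system and stabilize the separated dipole. It reasoned that C9 would pyramidalize at the transition state, and that the conjugation would be partly lost. It expected a raised filled orbital of the dipole to bring a small gain with so poor an acceptor. The forecaster expected added contact at the forming bond C9-C6. The forecaster concluded that the stabilization and the contact would outweigh the orbital gain, and that the hydrogen member would have the lower barrier. It guessed a size for that gap too.

The level is ωB97M-V/def2-TZVP//B3LYP-D3(BJ)/def2-SVP in the gas phase, the energies are given in electronic energy and a barrier is counted from the separated molecules, unless something else is named. The blind forecast that the hydrogen member would have the lower barrier holds: the barrier in electronic energy above the separated molecules at ωB97M-V/def2-TZVP//B3LYP-D3(BJ)/def2-SVP in the gas phase for the hydrogen member, -0.2 kcal/mol, is lower than that for the vinyl member, 3.6 kcal/mol. As for the size of the gap, the blind forecast of 2.5 kcal/mol for the gap by which the hydrogen member would lie below the other, both barriers taken in electronic energy above the separated molecules at ωB97M-V/def2-TZVP//B3LYP-D3(BJ)/def2-SVP in the gas phase, came out 1.3 kcal/mol too small, which counts as a hit. What does the vinyl group do to the barrier, then? In the calculation, the barrier in electronic energy above the separated molecules at ωB97M-V/def2-TZVP//B3LYP-D3(BJ)/def2-SVP in the gas phase of the vinyl member lies 3.8 kcal/mol above that of the hydrogen member.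

Now the saddle points, where a sceptic wants to see the bonds themselves. The vinyl group stands on C9. The next bond to ask about is C9-C6. Bond orders are Wiberg bond orders in the IAO basis, at B3LYP-D3(BJ)/def2-SVP. For this bond, the share of its change in bond order that C9-C6 has made at the transition state of the vinyl member, 22%, is smaller than that at the transition state of the hydrogen member, 32%. What of the other end of the dipole, C8-C7, with no new group on either of its atoms? There, the share of its change in bond order that C8-C7 has made at the transition state of the vinyl member, 37%, is larger than that at the transition state of the hydrogen member, 27%. And if the two bonds are averaged? The mean share of their change in bond order that the two forming bonds have made at the transition state of the hydrogen member, 29%, and that at the transition state of the vinyl member, 30%, are about the same. How evenly do the two bonds change? The synchronicity at the transition state of the vinyl member, 0.76, is smaller than that at the transition state of the hydrogen member, 0.92. Where on the path do the two saddle points stand? Here, the transition state is early in both members.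

Where does the step end? Each member closes its ring, and the reaction energy in electronic energy between the separate, relaxed molecules of the two sides at ωB97M-V/def2-TZVP//B3LYP-D3(BJ)/def2-SVP in the gas phase for the hydrogen member, -76.8 kcal/mol, is lower than that for the vinyl member, -68.1 kcal/mol.

How far do the two barriers hang on the level? The barrier in electronic energy above the separated molecules at B3LYP-D3(BJ)/def2-SVP in the gas phase for the hydrogen member, -5.2 kcal/mol, is lower than that for the vinyl member, -1.1 kcal/mol.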